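In `CC(=O)[C:7]#[N+:2][N-:9]C` the reacting carbon C7 carries an acetyl group and is drawn with a triple bond to N2, which bears a formal positive charge. The neighbouring nitrogen N9 bears a formal negative charge and a methyl group. The partner `Br[C:3]#[CH:5]` is an alkyne with a bromine atom on C3 and a hydrogen atom on C5. In the product `CC(=O)[c:7]1[n:2][n:9](C)[cH:5][c:3]1Br` these five labelled atoms make up a five-membered ring, with the acetyl group still on C7, the methyl group still on N9 and the bromine atom still on C3. Two new bonds are needed for this: C7-C3 forms, and N9-C5 forms. Inside the partners, the triple bonds drawn for C7-N2 and for C3-C5 appear in the product as ring bonds, and the formal charges on N2 and N9 are gone. The bromine-bearing carbon thus ends up next to the acetyl-bearing carbon, and the carbon with the hydrogen atom ends up next to the methylated nitrogen.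

The drawings leave several things open. Do the bond changes come in one stage or in two? Where on the path does the transition state lie, and how high is it? How far have the two new bonds come there?

Two conventions are needed to follow the path. For the bonds, by bond order is meant the Wiberg bond order in the IAO basis. For the energies, unless something else is named, an energy here is an electronic energy at B3LYP-D3(BJ)/def2-SVP in the gas phase, and a barrier is counted from the complex of the two partners.

On the course of the reaction as a whole, along the path the bonds change in one stage. As for the position of the saddle point, the transition state lies at 21% of the stretch of the path in which the bonds change. The two contacts between the partners are the thing to look at there, and C7-C3 and N9-C5 are about equally far along at the transition state. In addition, judged by how far the bond changes have come, the transition state is early. The height of this point comes out as a barrier of 12.7 kcal/mol in electronic energy above the complex of the two partners at B3LYP-D3(BJ)/def2-SVP in the gas phase. A single-point energy on the same geometry yields a barrier of 14.5 kcal/mol in electronic energy above the complex of the two partners at ωB97M-V/def2-TZVP//B3LYP-D3(BJ)/def2-SVP in the gas phase.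

Beyond the saddle point the same two distances remain the quantities to watch, now with the energy relative to the complex beside them. In the middle of the path, at 50% of the stretch of the path in which the bonds change the electronic energy at B3LYP-D3(BJ)/def2-SVP in the gas phase is 3.0 kcal/mol below the complex of the two partners, with C7-C3 at 1.98 Å (bond order 0.66), N9-C5 at 2.07 Å (0.58). The calculation also marks where each new bond passes its own midpoint: C7-C3 is half changed at 49% of the stretch of the path in which the bonds change, and N9-C5 is half changed at 54% of that stretch.

What remains is the product end of the path, where the ring of the drawn product is to be compared with the lengths and bond orders of its two new ring bonds. Close to that end, at 97% of the stretch of the path in which the bonds change the electronic energy at B3LYP-D3(BJ)/def2-SVP in the gas phase is 81.0 kcal/mol below the complex of the two partners, with C7-C3 at 1.48 Å (bond order 1.21), N9-C5 at 1.48 Å (1.16).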